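In `C#[C:1][CH2:2]/[N:3]=[CH:9]/C>>C[C-:9]=[N+:3]=[CH2:2].C#[CH:1]` one bond has to be made, C1-H9, and two have to be broken, C9-H9 and C2-C1. The steps of its class are taken from two public data sets and computed anew: those in which the same pattern of bonds between the same elements forms, breaks and changes in order. The reactant `C#[C:1][CH2:2]/[N:3]=[CH:9]/C` is an open-chain imine, with its carbon-nitrogen double bond running from N3 to C9. C9 carries a methyl group and the hydrogen H9. N3 has the methylene carbon C2 as its second neighbour, and C2 carries two hydrogens and the ethynyl group, which is attached through C1. The other end of that triple bond is a terminal carbon with its own hydrogen, and it stays as drawn. Neither the reactant nor either product contains a ring. The atom that changes partners is H9: it leaves C9 and ends on C1. C2-C1 breaks in the same step, and one molecule gives two. The ethynyl group becomes ethyne, `C#[CH:1]`, in which C1 bears the former H9 and the triple bond. The other product, `[CH2:2]=[N+:3]=[C-:9]C`, is new in two respects. C2-N3 rises to a double bond, which gives a cumulated chain of C9, N3 and C2 with two double bonds meeting at N3. The formal charges are also new: N3 bears a positive charge, and C9, now with the methyl group as its one substituent and no hydrogen, bears a negative charge. C2 is a methylene end with no charge as drawn. The two formal charges cancel over the chain, and both products are neutral overall, as the reactant is. The geometries come from B3LYP-D3(BJ)/def2-SVP; the barriers, electronic energies in the gas phase, count from the minimum at the reactant end of the path. 71.9 kcal/mol at M06-2X/def2-TZVP, 73.3 kcal/mol at ωB97M-V/def2-TZVP: this step's barrier moves by +1.4 kcal/mol between the two. In its class, 48 steps computed alike, the same change comes to +0.3 kcal/mol in the median and to between -0.4 kcal/mol and +1.1 kcal/mol in eight of ten: this step lies over the upper end of that span. The class's median move, +0.3 kcal/mol, is small: what counts on a next step of this class computed alike is the allowance: the barrier at M06-2X/def2-TZVP with the median added came within 0.8 kcal/mol of the barrier at ωB97M-V/def2-TZVP in eight of ten or more of these steps. For this step the sum did not come within the allowance: 72.2 kcal/mol, 1.1 kcal/mol from its barrier at ωB97M-V/def2-TZVP; without the median added the miss is 1.4 kcal/mol; this step is itself among the 48 steps counted.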